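The step under discussion is `C[C:3]([O:1][CH2:4][C:8](C1CCCC1)=[CH2:9])=[S:7]>>C[C:3](=[O:1])[S:7][CH2:9][C:8](C1CCCC1)=[CH2:4]`. As drawn, C3 carries a methyl group, the doubly bonded sulfur S7 and the oxygen O1. O1 leads through the methylene carbon C4 to C8, which bears a cyclopentyl ring and a double bond to the terminal methylene carbon C9. The S7-C9 bond forms and the O1-C4 bond breaks. C3-O1 rises to a double bond, S7-C3 drops to a single bond, C4-C8 rises to a double bond and C8-C9 drops to a single bond. The step drawn here, read from left to right, is a concerted [3,3] rearrangement of an O-allylic thiono compound to the S-allylic thiolo compound.

The forecaster reasoned that a carbon-sulfur double bond was weak and that a carbon-oxygen double bond was strong. It reasoned that trading one for the other would release energy. The forecaster expected the doubly bonded sulfur to reach the alkene terminus easily. The forecaster judged that the incipient carbonyl oxygen would weaken the breaking bond. It guessed one value for the barrier and one for the reaction energy.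

Throughout, the level is ωB97M-V/def2-TZVP//B3LYP-D3(BJ)/def2-SVP in the gas phase and the energies are given in electronic energy, unless something else is named; a barrier is counted from the reactant at its lowest located minimum. The reacting atoms form a ring of six atoms, a chair at the saddle point. How high is that saddle point? The calculation gives a barrier of 34.9 kcal/mol in electronic energy above the reactant at its lowest located minimum at ωB97M-V/def2-TZVP//B3LYP-D3(BJ)/def2-SVP in the gas phase. Set against that figure, the blind forecast of 24.0 kcal/mol for the barrier in electronic energy above the reactant at its lowest located minimum at ωB97M-V/def2-TZVP//B3LYP-D3(BJ)/def2-SVP in the gas phase came out 10.9 kcal/mol too low.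

The kinds of energy come next. With zero-point energy included, the step has a barrier of 33.2 kcal/mol in electronic energy with zero-point energy above the reactant at its lowest located minimum at ωB97M-V/def2-TZVP//B3LYP-D3(BJ)/def2-SVP in the gas phase. On the geometry's own level, going from electronic energy to electronic energy with zero-point energy at B3LYP-D3(BJ)/def2-SVP in the gas phase lowers the barrier, counted from the reactant at its lowest located minimum, by 1.7 kcal/mol. The enthalpy of activation is the heat taken up at constant pressure in passing from the reactant to the saddle point. The step then shows a barrier of 33.0 kcal/mol in enthalpy above the reactant at its lowest located minimum at ωB97M-V/def2-TZVP//B3LYP-D3(BJ)/def2-SVP in the gas phase. Its companion on the geometry's own level is this shift: going from electronic energy to enthalpy at B3LYP-D3(BJ)/def2-SVP in the gas phase lowers the barrier, counted from the reactant at its lowest located minimum, by 1.9 kcal/mol. The free energy brings a barrier of 34.1 kcal/mol in free energy (harmonic, 1 atm) above the reactant at its lowest located minimum at ωB97M-V/def2-TZVP//B3LYP-D3(BJ)/def2-SVP in the gas phase. Here, going from electronic energy to free energy (harmonic, 1 atm) at B3LYP-D3(BJ)/def2-SVP in the gas phase moves the barrier, counted from the reactant at its lowest located minimum, by 0.8 kcal/mol, which counts as about the same. Treating the low modes differently brings a barrier of 33.8 kcal/mol in free energy (low modes after Grimme, 1 atm) above the reactant at its lowest located minimum at ωB97M-V/def2-TZVP//B3LYP-D3(BJ)/def2-SVP in the gas phase. A change of standard state brings a barrier of 34.1 kcal/mol in free energy (harmonic, 1 M) above the reactant at its lowest located minimum at ωB97M-V/def2-TZVP//B3LYP-D3(BJ)/def2-SVP in the gas phase. For the treated low modes, the same change brings a barrier of 33.8 kcal/mol in free energy (low modes after Grimme, 1 M) above the reactant at its lowest located minimum at ωB97M-V/def2-TZVP//B3LYP-D3(BJ)/def2-SVP in the gas phase.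

The level of theory is the remaining variable, with the structures held in place. On the geometries optimised at B3LYP-D3(BJ)/def2-SVP, the saddle point's and those of the minima on both sides, the barrier in electronic energy above the reactant at its lowest located minimum in the gas phase comes to 29.1 kcal/mol at B3LYP-D3(BJ)/def2-SVP, 34.9 kcal/mol at M06-2X/6-311+G(d,p), 36.0 kcal/mol at M06-2X/6-31G(d), 31.9 kcal/mol at PBE0-D3(BJ)/def2-TZVP and 34.9 kcal/mol at ωB97M-V/def2-TZVP. Level by level, set against B3LYP-D3(BJ)/def2-SVP, PBE0-D3(BJ)/def2-TZVP//B3LYP-D3(BJ)/def2-SVP raises the barrier, counted from the reactant at its lowest located minimum, by 2.8 kcal/mol, both in electronic energy in the gas phase. Next, set against B3LYP-D3(BJ)/def2-SVP, M06-2X/6-311+G(d,p)//B3LYP-D3(BJ)/def2-SVP raises the barrier, counted from the reactant at its lowest located minimum, by 5.8 kcal/mol, both in electronic energy in the gas phase. In the last comparison, set against B3LYP-D3(BJ)/def2-SVP, M06-2X/6-31G(d)//B3LYP-D3(BJ)/def2-SVP raises the barrier, counted from the reactant at its lowest located minimum, by 6.9 kcal/mol, both in electronic energy in the gas phase.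

Where does the step lead? The path closes with a -12.8 kcal/mol reaction energy in electronic energy between the minima at the two ends of the path at ωB97M-V/def2-TZVP//B3LYP-D3(BJ)/def2-SVP in the gas phase. The step also carries a -11.4 kcal/mol reaction energy in electronic energy between the minima at the two ends of the path at B3LYP-D3(BJ)/def2-SVP in the gas phase. It further carries a -11.7 kcal/mol reaction energy in electronic energy between the separate, relaxed molecules of the two sides at ωB97M-V/def2-TZVP//B3LYP-D3(BJ)/def2-SVP in the gas phase. The blind forecast of -18.0 kcal/mol for the reaction energy in electronic energy between the separate, relaxed molecules of the two sides at ωB97M-V/def2-TZVP//B3LYP-D3(BJ)/def2-SVP in the gas phase came out 6.3 kcal/mol too low.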